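`O(C(=O)[C:5](=[CH2:3])C[C@](C(C)C)(C(=O)OCC)O)CC.C[CH:1]C`

B: How close does C1 stand to C3 at the saddle point, and what barrier goes with that?

A: Take the drawing: `O(C(=O)[C:5](=[CH2:3])C[C@](C(C)C)(C(=O)OCC)O)CC.C[CH:1]C>>CC([C@](C[C:5]([CH2:3][CH:1](C)C)C(=O)OCC)(O)C(OCC)=O)C`

A: As drawn, the step is an attack of a carbon radical on the methylene end of an alkene that bears a carbonyl group.

B: Which bonds change?

A: One bond forms, C3-C1. C3-C5 turns into a single bond.

B: What sits on the reacting atoms?

A: C1 is the radical centre and carries two methyl groups. C3 is a methylene carbon. C5 bears an ethyl ester group and a methylene group, and that methylene links to a carbon with a hydroxyl group, a second ethyl ester group and an isopropyl group. In the product, C5 is the radical centre.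

B: How long is the double bond in the substrate?

A: The substrate shows C3-C5 of length 1.33 Å at the reactant end of the path.

B: Now the saddle point. How long are the two bonds there?

A: The optimised structure shows a C3-C1 separation of 2.34 Å in the transition state, alongside a C3-C5 distance of 1.35 Å at the transition state.

B: And on the product side?

A: The structure there has C3-C1 measuring 1.55 Å at the end of the path and a C3-C5 distance of 1.49 Å at the path's product end.

B: What does the climb cost?

A: One note on the energies: gas-phase free energy (298 K, 1 atm, low modes after Grimme) is meant, measured from the complex of the two partners. Geometries and energies stem from a neural network potential named OrbMol v2.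

B: So how high is it?

A: The calculation gives a barrier that comes to 5.6 kcal/mol. One conformer and arrangement of the partners was followed, and a lower one may exist.

B: And where does the step finish?

A: The step comes out with a reaction energy of -23.5 kcal/mol from start to end of the path. The potential was built to copy ωB97M-V in def2-TZVPD.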